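I start with what is drawn. The reactant is `N[c:1]1[cH:6][cH:7][n:3]([CH3:8])[cH:10]1`. A five-membered ring holds N3, C7, C6, C1 and C10. N3 carries a methyl group, whose carbon is C8. C1 carries an amino group. C7 sits next to N3 in the ring and bears one hydrogen. H8 is one of the methyl hydrogens on C8.

Now the product, `N[C:1]1=[CH:6][CH2:7][N+:3]([CH2-:8])=[CH:10]1`. H8 has moved. C8-H8 breaks, and C7-H8 forms. C7 now carries two hydrogens. N3 is drawn with a positive charge and C8 with a negative one. C6-C1 rises to a double bond. C7-C6 drops to a single bond. N3-C10 rises to a double bond, and C1-C10 drops to a single bond. The four atoms C8, H8, C7 and N3 make up the ring at the saddle point. I commit to that: a hydrogen hops from C8 to C7 across N3.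

What would one expect without numbers? The forecaster reasoned that the step should cost a great deal. It argued that the ring's special stabilisation would be destroyed and that C7 would become a saturated carbon. It thought the charge-separated product would get no help from any surroundings. It pictured a tight four-centre arrangement that would push the barrier above the reaction energy. The forecaster judged the step strongly endothermic, so it expected a late transition state close to the product. It inferred that in such a late transfer C8-H8 would be changing before C7-H8. It expected one saddle with no intermediate, so a path in one stage.

Now I walk the path. I fix my conventions: energies are given in electronic energy at B3LYP-D3(BJ)/def2-SVP in the gas phase, unless something else is named, and a barrier is counted from the minimum at the reactant end of the path. Also, bond orders are Wiberg bond orders in the IAO basis.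

I look at H8 near the start of the stretch, and at both carbons it touches. In the calculation, at 5% of the stretch of the path in which the bonds change the electronic energy at B3LYP-D3(BJ)/def2-SVP in the gas phase is 48.6 kcal/mol above the minimum at the reactant end of the path, with C7-H8 at 1.80 Å (bond order 0.05), C8-H8 at 1.19 Å (0.89).

Next question: how high is the top? The optimised path has a barrier in electronic energy above the minimum at the reactant end of the path at B3LYP-D3(BJ)/def2-SVP in the gas phase that comes to 90.8 kcal/mol. The second level, on the same geometry, yields a barrier in electronic energy above the minimum at the reactant end of the path at ωB97M-V/def2-TZVP//B3LYP-D3(BJ)/def2-SVP in the gas phase that comes to 95.3 kcal/mol. On the height: the blind forecast of 78.0 kcal/mol for the barrier in electronic energy above the minimum at the reactant end of the path at B3LYP-D3(BJ)/def2-SVP in the gas phase lies 12.8 kcal/mol under the calculated value.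

Where does the top lie? I find that the transition state comes at 53% of the stretch of the path in which the bonds change. The blind forecast that the transition state would be late does not hold: judged by how far the bond changes have come, the transition state is central.

Which of the two bonds to H8 moves when? Regarding the sequence, the forecast that C8-H8 would change before C7-H8 along the path does not hold: along the path C8-H8 and C7-H8 change together.

Then the number of stages. The forecast that the path would run in one stage holds: the path runs in one stage.

I finish at the product end and look at H8 once again, now against C7 and C8. There, at 97% of the stretch of the path in which the bonds change the electronic energy at B3LYP-D3(BJ)/def2-SVP in the gas phase is 73.3 kcal/mol above the minimum at the reactant end of the path, with C7-H8 at 1.12 Å (bond order 0.87), C8-H8 at 2.12 Å (0.06).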